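Notes to self, structures before anything else. One partner has a methylsulfonyl group on a chain of three nitrogens, the other has a cyano group on each end of a carbon-carbon triple bond. As drawn: `CS(=O)(=O)[N:5]=[N+:4]=[N-:8].N#C[C:9]#[C:1]C#N>>CS(=O)(=O)[n:5]1[n:4][n:8][c:1](C#N)[c:9]1C#N`.

N5 carries the sulfur of the methylsulfonyl group and is joined by a double bond to N4. N4 has the formal positive charge. N8, at the open end of the chain, has the formal negative charge and carries no group at all. In the other partner, C9 and C1 are joined by the triple bond, and each holds one cyano group. Read from the drawing, the two ends of the triple bond carry the same group, while the two ends of the nitrogen chain carry different things.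

The step drawn here, read from left to right, is a 1,3-dipolar cycloaddition of an azide to an alkyne.

Two bonds form, N5-C9 and N8-C1. The product has a five-membered ring. Going round it: N5, N4, N8, C1, C9, and back to N5. The methylsulfonyl group stays on N5, and the cyano groups stay on C1 and C9. N4 and N8 remain bonded to each other, and so do C9 and C1. Nothing is added or lost, so the product holds every atom of the two partners.

Two conventions for everything below. The level is B3LYP-D3(BJ)/def2-SVP in the gas phase, the energies are given in electronic energy and a barrier is counted from the complex of the two partners, unless something else is named. The bond orders are of Wiberg's kind, in the IAO basis.

The pair to watch along the path is N5-C9 and N8-C1. In the calculation, at 1% of the stretch of the path in which the bonds change, the electronic energy at B3LYP-D3(BJ)/def2-SVP in the gas phase is 14.1 kcal/mol above the complex of the two partners, with N5-C9 at 2.43 Å (bond order 0.08), N8-C1 at 2.57 Å (0.06).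

Where does the transition state lie? 36% of the stretch of the path in which the bonds change lies before the transition state. What do N5-C9 and N8-C1 look like at that place? At 36% of the stretch of the path in which the bonds change, the electronic energy at B3LYP-D3(BJ)/def2-SVP in the gas phase is 23.6 kcal/mol above the complex of the two partners, with N5-C9 at 2.07 Å (bond order 0.34), N8-C1 at 2.17 Å (0.31). Is this an early or a late transition state? Early or late is judged here by the bond orders: on average the two forming bonds have come 26% of their way at the transition state (early under 40%, late over 60%), which makes it early; the place on the way, in per cent of the stretch, is a second measure.

How high does the barrier come out? The calculation gives a barrier of 23.6 kcal/mol in electronic energy above the complex of the two partners at B3LYP-D3(BJ)/def2-SVP in the gas phase. Beside it stands a barrier of 26.0 kcal/mol in electronic energy above the complex of the two partners at ωB97M-V/def2-TZVP//B3LYP-D3(BJ)/def2-SVP in the gas phase.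

The path runs in one stage.

Back to N5-C9 and N8-C1 for one more look. At 97% of the stretch of the path in which the bonds change, the electronic energy at B3LYP-D3(BJ)/def2-SVP in the gas phase is 32.5 kcal/mol below the complex of the two partners, with N5-C9 at 1.43 Å (bond order 1.14), N8-C1 at 1.44 Å (1.21). From the point at 97% of that stretch the energy has 16.7 kcal/mol yet to fall to the minimum at the product end of the path. The step has a reaction energy that comes to -49.2 kcal/mol in electronic energy between the minima at the two ends of the path at B3LYP-D3(BJ)/def2-SVP in the gas phase.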